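The question: which molecules stand on the two sides of `O=[c:8]1[o:1][c:3](-c2c(F)c(F)c(F)c(F)c2F)[n:6][s:2]1>>O=[C:8]=[O:1].Fc1c(F)c(F)c([C:3]#[N+:6][S-:2])c(F)c1F`, and which bonds between the labelled atoms differ from one side to the other? C3 bears a pentafluorophenyl group and has O1 and N6 as its ring neighbours. C8 bears a carbonyl oxygen and has O1 and S2 as its ring neighbours. As drawn, from left to right, this step is a loss of carbon dioxide from a 1,3,4-oxathiazol-2-one to a nitrile sulfide. The reactant `O=[c:8]1[o:1][c:3](-c2c(F)c(F)c(F)c(F)c2F)[n:6][s:2]1` is a molecule built on a five-membered ring, and none of its atoms carries a formal charge. The ring as drawn has C3-N6 as a double bond and C8-O1 as a single bond. On the product side stand two separate molecules. One is carbon dioxide, `O=[C:8]=[O:1]`, made up of C8, its carbonyl oxygen and O1. The other is the nitrile sulfide `Fc1c(F)c(F)c([C:3]#[N+:6][S-:2])c(F)c1F`, in which the pentafluorophenyl group bears the chain of C3, N6 and S2. Its formal charges are plus on N6 and minus on S2. Two ring bonds are gone on the product side: C3-O1 breaks, and S2-C8 breaks. No pair of atoms is newly joined. C3-N6 is drawn as a triple bond in the nitrile sulfide, and C8-O1 as a double bond in carbon dioxide. On the product side S2 has N6 as its sole neighbour, O1 has C8 as its sole neighbour, and C8 has only oxygen neighbours. The energies are electronic, in the gas phase; reaction energies are differences between the separate, relaxed molecules of the two sides; only the level of the energy changes: the geometries are those of B3LYP-D3(BJ)/def2-SVP. This step's reaction energy is 14.4 kcal/mol at M06-2X/def2-TZVP and 19.5 kcal/mol at ωB97M-V/def2-TZVP; the shift is +5.1 kcal/mol. Among the 261 steps counted for this class, the same change of level shifts the reaction energy by +4.7 kcal/mol in the median, by +4.4 kcal/mol to +5.0 kcal/mol in eight of ten; among those counted, this step lies over that span. For a further step of this class, the class's rule gives its reaction energy at ωB97M-V/def2-TZVP as the one at M06-2X/def2-TZVP plus 4.7 kcal/mol, give or take 0.3 kcal/mol (how far the span above reaches from its median); it is the shift's spread that the margin measures: how near either level comes to the true value is another matter. On this step: 14.4 kcal/mol plus 4.7 kcal/mol gives 19.1 kcal/mol, where ωB97M-V/def2-TZVP gives 19.5 kcal/mol; the difference, 0.4 kcal/mol, is outside the margin.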